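`C[S@@:6](=[O:7])[CH2:1][CH2:4]c1ccc(C#N)cc1`

Bonds to make and break, heavy-atom labels as in the drawing: H4-O7, H4-C4 and C1-S6, all in `C[S@@:6](=[O:7])[CH2:1][CH2:4]c1ccc(C#N)cc1>>C[S:6][OH:7].N#Cc1ccc([CH:4]=[CH2:1])cc1`. As drawn, from left to right, this step is a sulfoxide syn elimination. Left side, one molecule, a sulfoxide. S6 carries a methyl group, O7 and C1, and it is drawn as a stereocentre. C1 is a methylene joined to C4, another methylene, and C4 carries the aromatic ring, with a cyano group para to the chain. H4 is one of the two hydrogens on C4. Counted from S6, C1 is the alpha carbon and C4 the beta carbon, so H4 is a beta hydrogen. The atoms in play run in one line of connection: O7, S6, C1, C4, H4. Right side, two molecules. One is methanesulfenic acid: S6 bears the methyl group and O7, and O7 bears the former H4; the sulfur-oxygen link, drawn double on the left, is drawn single here. The other is para-cyanostyrene, with C4 and C1 as its vinyl group: C4 bears the ring and one hydrogen, and C1 is a terminal methylene. H4-O7 forms, the one new bond. H4-C4 breaks, and H4 passes from C4 to O7. C1-S6 breaks. C4-C1 rises to a double bond. Only the level of the energy changes: the geometries are those of B3LYP-D3(BJ)/def2-SVP; all energies are electronic energies in the gas phase; reaction energies are differences between the separate, relaxed molecules of the two sides. This step's reaction energy is 11.0 kcal/mol at B3LYP-D3(BJ)/def2-SVP and 16.6 kcal/mol at B3LYP-D3(BJ)/def2-TZVP: a shift of +5.6 kcal/mol. Over 87 counted steps of this class, shifts run from +2.9 kcal/mol to +6.2 kcal/mol in eight cases of ten, with a median of +5.3 kcal/mol; this step, one of those counted, lies inside that span. On a further step of the class, the estimate of the reaction energy at B3LYP-D3(BJ)/def2-TZVP is the value at B3LYP-D3(BJ)/def2-SVP plus 5.3 kcal/mol, give or take 2.4 kcal/mol, as far as that span reaches from the median; the margin tells how well the one level can stand in for the other in this class, not how accurate either is. This step by the rule: 11.0 kcal/mol plus 5.3 kcal/mol comes to 16.3 kcal/mol; the calculation at B3LYP-D3(BJ)/def2-TZVP has 16.6 kcal/mol; 0.3 kcal/mol apart, inside the margin.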